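`C[Si](C)(C)[C:9](=[CH2:3])[CH2:8][S@:5](C)=[O:1]`

A trimethylsilyl group sits on C9 of the reactant `C[Si](C)(C)[C:9](=[CH2:3])[CH2:8][S@:5](C)=[O:1]`, and C9 carries a double bond to the methylene carbon C3 and a single bond to the methylene carbon C8. On C8 stands S5, which bears a methyl group and O1. The product is `C[Si](C)(C)[C:9]([CH2:3][O:1][S:5]C)=[CH2:8]`.

As drawn, from left to right, this step is a [2,3]-sigmatropic rearrangement of an allylic sulfoxide or selenoxide (the Mislow-Evans type).

Which bonds are made and which are broken? C3-O1 forms, joining the methylene carbon C3 to the oxygen. C8-S5 breaks, and C8 has no bond to sulfur in the product.

What becomes of the bonds that link the same atoms on both sides? C9-C8 rises to a double bond. C3-C9 drops to a single bond. S5-O1 drops to a single bond.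

What do the heteroatoms carry in the product? O1 has two single bonds, one to S5 and one to C3. S5 has two single bonds, one to O1 and one to its methyl group.

What happens to the stereocentre? S5 is a stereocentre as drawn in the reactant, and the product as drawn has none.

A barrier is counted from the reactant at its lowest located minimum; no structure was relaxed in a solvent model: each such model acts on the gas-phase geometries as they are; every barrier here is an electronic energy at B3LYP-D3(BJ)/def2-SVP.

This step's barrier is 16.0 kcal/mol in the gas phase and 17.1 kcal/mol in a conductor-like polarizable continuum model of toluene, a shift of +1.1 kcal/mol with the change of medium.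

Among the steps counted for the class, 157 in all, the shifts centre on a median of +1.5 kcal/mol, with eight of ten inside +1.0 kcal/mol to +1.8 kcal/mol; this step belongs to those counted and lies within that span.

For a further step that belongs to this class, add 1.5 kcal/mol to its barrier in the gas phase to estimate the one in the conductor-like model of toluene; the margin that goes with the estimate is 0.5 kcal/mol, the farthest that the span runs from its median; no error of a continuum model is in that margin, only the spread of the shift.

Taking this step as the case, 16.0 kcal/mol plus 1.5 kcal/mol is 17.5 kcal/mol, while the conductor-like model of toluene gives 17.1 kcal/mol; the gap, 0.4 kcal/mol, lies inside the margin; had nothing been added, 1.1 kcal/mol would lie between the two. B3LYP-D3(BJ)/def2-SVP puts this step's gas-phase barrier too low: on the same geometries ωB97M-V/def2-TZVP gives 27.2 kcal/mol.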